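Let us put the two partners on the board and take our time over them: `Fc1c(F)c(F)c([N:9]=[N+:1]=[N-:7])c(F)c1F` and `C[C:3](C(=O)C(F)(F)F)=[CH2:4]`. Start with the azide. N9 carries the pentafluorophenyl ring, N1 stands between the two other nitrogens, and N7 is the bare terminal nitrogen. Now the alkene. C3 bears a methyl group and a trifluoroacetyl group, and C4 is a methylene end with no substituent. Each partner has one end with groups on it and one end without: N9 against N7, C3 against C4. Each drawn product holds a ring of five atoms, three nitrogens and two carbons.

We can lay the alkene across the azide in two ways. In the substituted carbon at terminal nitrogen path, drawn as `Fc1c(F)c(F)c([N:9]=[N+:1]=[N-:7])c(F)c1F.C[C:3](C(=O)C(F)(F)F)=[CH2:4]>>C[C@@:3]1(C(=O)C(F)(F)F)[N:7]=[N:1][N:9](c2c(F)c(F)c(F)c(F)c2F)[CH2:4]1`, N9-C4 and N7-C3 form. In the substituted carbon at substituted nitrogen path, drawn as `Fc1c(F)c(F)c([N:9]=[N+:1]=[N-:7])c(F)c1F.C[C:3](C(=O)C(F)(F)F)=[CH2:4]>>C[C@:3]1(C(=O)C(F)(F)F)[N:9](c2c(F)c(F)c(F)c(F)c2F)[N:1]=[N:7][CH2:4]1`, N9-C3 and N7-C4 form. In both drawings C3-C4 drops to a single bond, and N9-N1 drops to a single bond as well. The two paths differ in which carbon meets which nitrogen.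

What would we reason from these drawings alone? The forecaster reasoned that the trifluoroacetyl group would drain density from the double bond. It thought that C4 would be the electron-poor carbon and would carry the largest coefficient of the empty orbital of the alkene. It mistakenly assumed that N7 would remain the most nucleophilic site of the azide, though the nucleophilic end of an azide is the substituted nitrogen, here N9. The forecaster argued that the filled orbital of the azide and the empty orbital of the alkene would dominate. From its mistaken premise about N7, the forecaster judged that the large coefficients would pair N7 with C4 and N9 with C3. The forecaster expected that the substituted carbon at substituted nitrogen path would have the lower barrier.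

The setting, unless another is named: electronic energy, ωB97M-V/def2-TZVP//B3LYP-D3(BJ)/def2-SVP, the gas phase, with a barrier measured from the separated molecules. On the two barriers, the blind forecast that the substituted carbon at substituted nitrogen path would have the lower barrier does not hold: the barrier in electronic energy above the separated molecules at ωB97M-V/def2-TZVP//B3LYP-D3(BJ)/def2-SVP in the gas phase on the substituted carbon at terminal nitrogen path, 14.7 kcal/mol, and that on the substituted carbon at substituted nitrogen path, 15.0 kcal/mol, are about the same.

Now we walk each path up to its saddle point. In both transition states the carbonyl of the trifluoroacetyl group is s-trans to the reacting C3-C4 double bond, and in each the reacting atoms form a ring of five. We want the lengths of the new bonds and how far each has come. Bond orders are Wiberg bond orders in the IAO basis, at B3LYP-D3(BJ)/def2-SVP. We take the substituted carbon at terminal nitrogen path to begin with. In the optimised structure, N7-C3 at the transition state of the substituted carbon at terminal nitrogen path, 2.24 Å, is longer than N9-C4, 2.02 Å. N9-C4 has covered 42% of the way to its product bond order at the transition state of the substituted carbon at terminal nitrogen path, and N7-C3 has covered 32% of the way to its product bond order.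

The other path gets the same questions. Here N9-C3 at the transition state of the substituted carbon at substituted nitrogen path, 2.25 Å, is longer than N7-C4, 1.94 Å. N9-C3 has covered 27% of the way to its product bond order at the transition state of the substituted carbon at substituted nitrogen path, and N7-C4 has covered 49% of the way to its product bond order. Let us write the comparison of its two bonds on the board as well: at the transition state of the substituted carbon at substituted nitrogen path, N9-C3 is less advanced than N7-C4.

Where do these saddle points stand along the way from the separated partners to the rings? The transition state is early in both paths.

Now we set the two barriers side by side. The barrier in electronic energy above the separated molecules at ωB97M-V/def2-TZVP//B3LYP-D3(BJ)/def2-SVP in the gas phase of the substituted carbon at substituted nitrogen path and that of the substituted carbon at terminal nitrogen path lie 0.3 kcal/mol apart, which counts as about the same. The substituted carbon at terminal nitrogen path and the substituted carbon at substituted nitrogen path lie too close to name a winner.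

Next we turn to the two ring products themselves. For these, the reaction energy in electronic energy between the separate, relaxed molecules of the two sides at ωB97M-V/def2-TZVP//B3LYP-D3(BJ)/def2-SVP in the gas phase on the substituted carbon at substituted nitrogen path, -23.8 kcal/mol, is higher than that on the substituted carbon at terminal nitrogen path, -25.4 kcal/mol. One more pair of barriers belongs on the board: the barrier in electronic energy above the separated molecules at B3LYP-D3(BJ)/def2-SVP in the gas phase on the substituted carbon at substituted nitrogen path, 7.4 kcal/mol, is lower than that on the substituted carbon at terminal nitrogen path, 8.6 kcal/mol.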